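`C[c:4]1[n:11][n:2][cH:6][n:10][n:9]1.CN(C)C(=O)[CH:7]=[CH2:1]`

Let me see what sits where. I start with the ring. The azine ring has six atoms, four of them nitrogen. C4 carries a methyl group. N9 and N11 flank C4. C6 carries a hydrogen. N2 and N10 flank C6. N11 and N2 are neighbours, and so are N9 and N10. Now the alkene. C7 carries the dimethylamide group, bound through its carbonyl carbon. The amide nitrogen carries two methyl groups. C1 is the terminal methylene.

I write the step down: `C[c:4]1[n:11][n:2][cH:6][n:10][n:9]1.CN(C)C(=O)[CH:7]=[CH2:1]>>CN(C)C(=O)[C@H:7]1[C@:4]2(C)[N:11]=[N:2][C@@H:6]([N:10]=[N:9]2)[CH2:1]1`.

The step drawn here, read from left to right, is a Diels-Alder reaction of an azine with an alkene.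

I read the drawn product. C4 and C6 are joined by N11 and N2, by N9 and N10, and by C7 and C1. Two bonds form, C4-C7 and C6-C1. C7-C1 drops to a single bond. N9-N10 rises to a double bond, and so does N11-N2.

What would one expect from these structures? The forecaster reasoned that the four ring nitrogens pull density away from the ring carbons. The forecaster reasoned that the amide makes the alkene electron-poor as well, so the barrier should be higher than with an electron-rich alkene. The forecaster mistook C1 for the nucleophilic end of the alkene, though the amide carbonyl makes it the electrophilic end. C6 should be the more electrophilic ring carbon. On the forecaster's reading, C6-C1 should therefore form earlier along the path than C4-C7. Both bonds should still form in one stage. The forecaster judged the step fairly exothermic, so the transition state should lie early.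

Now the path. I fix my terms. Barriers are counted from the complex of the two partners; unless something else is named they are given in electronic energy, in the gas phase, at B3LYP-D3(BJ)/def2-SVP. By bond order is meant the Wiberg bond order in the IAO basis, by charge the IAO charge.

I look at C4-C7 and C6-C1. At 2% of the stretch of the path in which the bonds change the electronic energy at B3LYP-D3(BJ)/def2-SVP in the gas phase is 10.0 kcal/mol above the complex of the two partners, with C4-C7 at 2.74 Å (bond order 0.04), C6-C1 at 2.61 Å (0.06).

Where does the transition state lie? The transition state lies at 53% of the stretch of the path in which the bonds change. The blind forecast that the transition state would be early holds: judged by how far the bond changes have come, the transition state is early.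

How high is that saddle point? The climb comes out at a barrier of 22.3 kcal/mol in electronic energy above the complex of the two partners at ωB97M-V/def2-TZVP//B3LYP-D3(BJ)/def2-SVP in the gas phase. The path itself carries a barrier of 20.7 kcal/mol in electronic energy above the complex of the two partners at B3LYP-D3(BJ)/def2-SVP in the gas phase. The blind forecast of 24.0 kcal/mol for the barrier in electronic energy above the complex of the two partners at B3LYP-D3(BJ)/def2-SVP in the gas phase was 3.3 kcal/mol too high.

Concerning the sequence, the blind forecast that C6-C1 would change before C4-C7 along the path has the numbers leaning in its favour: they put C6-C1 ahead, though not by enough on every measure for a firm call. The forecast that the path would run in one stage holds: the path runs in one stage.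

I go on to the far side of the saddle point and read C4-C7 and C6-C1 once more. At 96% of the stretch of the path in which the bonds change the electronic energy at B3LYP-D3(BJ)/def2-SVP in the gas phase is 2.5 kcal/mol below the complex of the two partners, with C4-C7 at 1.78 Å (bond order 0.81), C6-C1 at 1.59 Å (0.91).

At 96% of that stretch the path is not yet at its end: the energy there lies 6.7 kcal/mol above the minimum at the product end of the path. The step as a whole carries a reaction energy of -9.2 kcal/mol in electronic energy between the minima at the two ends of the path at B3LYP-D3(BJ)/def2-SVP in the gas phase. For steps of this kind the more reliable ωB97M-V/def2-TZVP puts the reaction energy about 6 kcal/mol lower than B3LYP-D3(BJ)/def2-SVP does, which would make it about -15 kcal/mol for this step.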